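Two bonds have to break in `Fc1cccc([C:9]2=[C:5](Cl)[C:2](=[O:7])[C:3](=[O:8])[O:10]2)c1>>[O+:8]#[C-:3].Fc1cccc([C:9](=[O:10])[C:5](Cl)=[C:2]=[O:7])c1`: O10-C3 and C3-C2. No new bond forms. I read the drawn ring: C9, C5, C2, C3 and O10, five atoms. Breaking those two bonds takes C3 out of the ring, with O8 still attached. C3-O8 ends as the triple bond of carbon monoxide. O10 stays on C9, and O10-C9 rises to a double bond. C5-C9 drops to a single bond. C2-C5 rises to a double bond. That leaves C2 bearing O7, C5 bearing the chlorine, and C9 bearing the ring with the fluorine. The step drawn here, read from left to right, is a loss of carbon monoxide from a furan-2,3-dione to an alpha-oxoketene.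

Now the energy. How high does the saddle point stand above the reactant? How far does that number differ from level to level? And what separates the two sides? I fix my reference. The saddle point and the minima on both sides were optimised at B3LYP-D3(BJ)/def2-SVP, and every other level is a single point on those geometries. What follows is electronic energy at B3LYP-D3(BJ)/def2-SVP in the gas phase wherever nothing else is named, with each barrier counted from the reactant at its lowest located minimum.

I take the shifts now. I keep the functional and change the basis set. Going from B3LYP-D3(BJ)/def2-SVP to B3LYP-D3(BJ)/6-31G(d)//B3LYP-D3(BJ)/def2-SVP, in electronic energy in the gas phase, lowers the barrier, counted from the reactant at its lowest located minimum, by 1.2 kcal/mol. Next I change functional and basis set in one move. Going from B3LYP-D3(BJ)/def2-SVP to M06-2X/def2-TZVP//B3LYP-D3(BJ)/def2-SVP, in electronic energy in the gas phase, moves the barrier, counted from the reactant at its lowest located minimum, by 0.6 kcal/mol, which counts as about the same.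

Now the barriers themselves, starting from the geometry's own level. On the geometries optimised at B3LYP-D3(BJ)/def2-SVP, the saddle point's and those of the minima on both sides, the barrier in electronic energy above the reactant at its lowest located minimum in the gas phase comes to 35.1 kcal/mol at B3LYP-D3(BJ)/def2-SVP, 33.9 kcal/mol at B3LYP-D3(BJ)/6-31G(d) and 34.5 kcal/mol at M06-2X/def2-TZVP.

One question is left, the energy between the two sides. I start again from the geometry's own level, where the calculation has a 28.8 kcal/mol reaction energy in electronic energy between the separate, relaxed molecules of the two sides at B3LYP-D3(BJ)/def2-SVP in the gas phase. With the basis set changed, I get a 28.8 kcal/mol reaction energy in electronic energy between the separate, relaxed molecules of the two sides at B3LYP-D3(BJ)/6-31G(d)//B3LYP-D3(BJ)/def2-SVP in the gas phase. The remaining single point comes to a 21.6 kcal/mol reaction energy in electronic energy between the separate, relaxed molecules of the two sides at M06-2X/def2-TZVP//B3LYP-D3(BJ)/def2-SVP in the gas phase.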